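Here is the step, a cation worth reading slowly: `[Au+:2]<-1(<-[P:3](c2ccccc2)(c2ccccc2)c2ccccc2)<-[C:5](#[C:4]1c1cnc(-c2cc(C#N)c(OCC(C)C)cc2)nc1[NH2:1])C>>[Au:2](<-[P:3](c1ccccc1)(c1ccccc1)c1ccccc1)[C:4]1=[C:5](C)[NH2+:1]c2c1cnc(-c1cc(c(OCC(C)C)cc1)C#N)n2`. Start at the isobutyl ether on the benzene ring, where a cyano group sits on the neighbouring ring carbon. That benzene ring is bonded to a pyrimidine, at the carbon between its ring nitrogens. Further round the pyrimidine, the amino nitrogen N1 and the alkyne carbon C4 sit on adjacent ring carbons. The alkyne runs from C4 to C5, C5 carries a methyl group, and both alkyne carbons hold Au2 side-on. At the start Au2 bears triphenylphosphine. The step is the closure of a five-membered ring by a neighbouring heteroatom on a gold-bound alkyne. In the drawing C5-N1 forms while Au2-C5 breaks. The source of both energies and geometries is OrbMol v2, a neural network potential. The system is a cation with one charge, computed without a counterion.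

The forecaster saw the drawing, the kind of step, the method and a note on the starting form, and no number. The forecaster began with the phosphine, a strong donor favouring a linear arrangement at gold, and it expected the metal to slip towards C4 as attack went on, ending in a firm sigma bond to that carbon. It judged that cationic gold made C5 the electrophilic end, and that the methyl group there helped it carry positive charge at the price of slight crowding. It reasoned that the nucleophile was weak, since the lone pair of N1 was delocalised into an electron-poor pyrimidine that also carried a cyano-substituted aryl group, and that attack had to pull that pair out and twist the amino group while the ring closure bent the alkyne considerably. From this it expected a substantial barrier, above that of a simple aliphatic amine. The product left an unstabilised ammonium at N1 beside an electron-poor ring, with nothing around it to ease the charge, and the forecaster judged that this offset the gain from turning the alkyne pi bond into sigma bonds and forming the strong gold-vinyl bond, leaving the step mildly uphill. It reasoned that an uphill step implied a fairly late saddle point, with C5-N1 well closed yet still above its final length and Au2-C5 stretched as gold slid onto C4.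

Now the calculation. OrbMol v2 was fitted to ωB97M-V/def2-TZVPD; a small network trained at that level on like steps corrected its electronic energies. Zero-point energy is left out of the electronic energies. The scale is gas-phase electronic energy, from the starting minimum, where nothing else is named. The cation makes a climb of 23.0 kcal/mol in electronic energy to the saddle point. A single initial conformer lies behind the barrier. The forecast of 23.0 kcal/mol for the barrier in electronic energy met the computed value. The step ends 4.2 kcal/mol above its start in electronic energy. The guess of 4.0 kcal/mol for end minus start in electronic energy was 0.2 kcal/mol too low. The step also carries a barrier of 23.5 kcal/mol in free energy (298 K, one atmosphere, Grimme's treatment of low modes), and the free energy of the step at 298 K comes to 8.5 kcal/mol. The correction enters the electronic energy only, and the thermal terms are the potential's own.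

Then the atoms. C5-N1 passes from 2.25 Å at the transition state to 1.52 Å after the step. On C5-N1 at the saddle the forecaster said 1.85 Å, which is 0.40 Å too short. Au2-C5 goes from 2.29 Å through 2.82 Å at the saddle point to 3.08 Å. The guess of 2.72 Å for Au2-C5 in the transition structure ended up 0.10 Å too short. Au2-C4 runs from 2.30 Å before the step to 2.10 Å at the transition state and to 2.07 Å after the step. C4-C5 moves from 1.23 Å before the step to 1.26 Å in the transition structure and to 1.34 Å after the step. The angle Au2-C4-C5 is 74° before the step, 111° at the saddle and 128° after the step. Only this step of the cycle was computed.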